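Bonds to make in `COC(=O)[c:8]1[n:10][n:6][cH:9][n:3][n:4]1.CO[C:5]#[C:7]C>>COC(=O)[C@:8]12[N:10]=[N:6][C@H:9]([N:3]=[N:4]1)[C:5](OC)=[C:7]2C`: C8-C7 and C9-C5. C8 carries the ester group and C9 carries a hydrogen, and they sit in a six-membered ring with four nitrogens, two nitrogens between them on each side. On the other partner, C5 bears the methoxy group and C7 the methyl group. The step drawn here, read from left to right, is a Diels-Alder reaction of an azine with an alkyne. As for breaking, no bond disappears between the two sides, but several change as drawn. C8-N4, C8-N10, N3-C9 and N6-C9 each drop to a single bond, while N4-N3 and N10-N6 each rise to a double bond. C7-C5 is a triple bond on the left and a double bond on the right. C8 and C9 become bridgeheads linked by three two-atom bridges: N10-N6, N4-N3 and C7-C5.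

The saddle point and the minima on both sides were optimised at B3LYP-D3(BJ)/def2-SVP, and every other level here is a single point on those geometries. How high is the barrier to joining these two molecules? How far does each other level sit from the geometry's own number?

Unless something else is named, an energy here is an electronic energy at B3LYP-D3(BJ)/def2-SVP in the gas phase and a barrier is counted from the separated molecules. To start, the calculation gives a barrier that comes to 10.3 kcal/mol in electronic energy above the separated molecules at B3LYP-D3(BJ)/def2-SVP in the gas phase. Closing both new bonds comes with a -46.5 kcal/mol reaction energy in electronic energy between the separate, relaxed molecules of the two sides at B3LYP-D3(BJ)/def2-SVP in the gas phase.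

Keep the functional and change the basis set. On those same geometries, the step has a barrier that comes to 13.9 kcal/mol in electronic energy above the separated molecules at B3LYP-D3(BJ)/def2-TZVP//B3LYP-D3(BJ)/def2-SVP in the gas phase. In electronic energy in the gas phase, the change from B3LYP-D3(BJ)/def2-SVP to B3LYP-D3(BJ)/def2-TZVP//B3LYP-D3(BJ)/def2-SVP raises the barrier, counted from the separated molecules, by 3.6 kcal/mol. For the step overall, the computed value is a -41.7 kcal/mol reaction energy in electronic energy between the separate, relaxed molecules of the two sides at B3LYP-D3(BJ)/def2-TZVP//B3LYP-D3(BJ)/def2-SVP in the gas phase.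

Now another functional, on the first basis set again. Here the step has a barrier that comes to 15.0 kcal/mol in electronic energy above the separated molecules at ωB97X-D/def2-SVP//B3LYP-D3(BJ)/def2-SVP in the gas phase. In electronic energy in the gas phase, the change from B3LYP-D3(BJ)/def2-SVP to ωB97X-D/def2-SVP//B3LYP-D3(BJ)/def2-SVP raises the barrier, counted from the separated molecules, by 4.7 kcal/mol. Between the two sides, the calculation has a -48.5 kcal/mol reaction energy in electronic energy between the separate, relaxed molecules of the two sides at ωB97X-D/def2-SVP//B3LYP-D3(BJ)/def2-SVP in the gas phase.

The same name on the other basis set comes next. On the same geometries, the calculation arrives at a barrier that comes to 18.4 kcal/mol in electronic energy above the separated molecules at ωB97X-D/def2-TZVP//B3LYP-D3(BJ)/def2-SVP in the gas phase. In electronic energy in the gas phase, the change from B3LYP-D3(BJ)/def2-SVP to ωB97X-D/def2-TZVP//B3LYP-D3(BJ)/def2-SVP raises the barrier, counted from the separated molecules, by 8.1 kcal/mol. The product then stands at a -44.1 kcal/mol reaction energy in electronic energy between the separate, relaxed molecules of the two sides at ωB97X-D/def2-TZVP//B3LYP-D3(BJ)/def2-SVP in the gas phase.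

Next comes a third functional. For the two molecules joining, those geometries carry a barrier that comes to 15.5 kcal/mol in electronic energy above the separated molecules at ωB97M-V/def2-TZVP//B3LYP-D3(BJ)/def2-SVP in the gas phase. In electronic energy in the gas phase, the change from B3LYP-D3(BJ)/def2-SVP to ωB97M-V/def2-TZVP//B3LYP-D3(BJ)/def2-SVP raises the barrier, counted from the separated molecules, by 5.2 kcal/mol. Across the whole step, the computed figure is a -47.5 kcal/mol reaction energy in electronic energy between the separate, relaxed molecules of the two sides at ωB97M-V/def2-TZVP//B3LYP-D3(BJ)/def2-SVP in the gas phase.

One level remains. On the same geometries, the step here carries a barrier that comes to 12.1 kcal/mol in electronic energy above the separated molecules at M06-2X/6-31G(d)//B3LYP-D3(BJ)/def2-SVP in the gas phase. In electronic energy in the gas phase, the change from B3LYP-D3(BJ)/def2-SVP to M06-2X/6-31G(d)//B3LYP-D3(BJ)/def2-SVP raises the barrier, counted from the separated molecules, by 1.8 kcal/mol. For the bicyclic product, the calculation closes with a -49.5 kcal/mol reaction energy in electronic energy between the separate, relaxed molecules of the two sides at M06-2X/6-31G(d)//B3LYP-D3(BJ)/def2-SVP in the gas phase.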